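`C[C:7]1(C)[C:4](=O)[O:5][C@@H:1]1CC#N>>C[C:7](C)=[CH:1]CC#N.O=[C:4]=[O:5]`

`C[C:7]1(C)[C:4](=O)[O:5][C@@H:1]1c1ccncc1>>C[C:7](C)=[CH:1]c1ccncc1.O=[C:4]=[O:5]`

Each of the two reactions drawn here, read from left to right, is a loss of carbon dioxide from a beta-lactone ([2+2] cycloreversion to an alkene).

Same in both: a four-membered ring of C7, C4, O5 and C1, closed as a cyclic ester. C4 is the carbonyl carbon, O5 the ring oxygen, C7 carries two methyl groups and C1 carries one hydrogen. Two ring bonds break, C7-C4 and C1-O5, and they stand opposite each other in the ring. No bond forms between atoms that were apart. The two remaining ring bonds stay: C7-C1 rises to a double bond, and O5-C4 rises to a double bond.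

Now the one change. In the cyanomethyl member, C1 bears a methylene group that carries the cyano group. In the 4-pyridyl member, C1 bears a six-membered pyridine ring, attached through the carbon opposite the ring nitrogen. Note the position: the varied group sits directly on C1, a reacting atom. C1 is one end of the C1-O5 bond that breaks.

Products: each reaction gives carbon dioxide, built from C4, O5 and the carbonyl oxygen. The other product is an alkene, with two methyl groups on C7, and on C1 one hydrogen and the member's own group.

For either member a barrier is the height above the reactant at its lowest located minimum; one set of geometries, from B3LYP-D3(BJ)/def2-SVP, serves both kinds of energy, and the harmonic frequencies come from there too; the level B3LYP-D3(BJ)/def2-SVP and the gas phase apply to every barrier here; gaps of 1.0 kcal/mol or less are left uncalled; the zero-point-corrected energy is the electronic energy plus the zero-point energy of the harmonic vibrations.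

In electronic energy one finds a barrier of 40.6 kcal/mol for the cyanomethyl member and of 39.3 kcal/mol for the 4-pyridyl member, a gap of 1.3 kcal/mol with the 4-pyridyl member as the lower.

In the zero-point-corrected energy, the cyanomethyl member has a barrier of 37.9 kcal/mol and the 4-pyridyl member one of 36.7 kcal/mol: the 4-pyridyl member has the lower barrier, by 1.2 kcal/mol.

The change from electronic energy to the zero-point-corrected energy moves the cyanomethyl member's barrier by -2.7 kcal/mol and the 4-pyridyl member's by -2.6 kcal/mol; the gap between the two, counted as the 4-pyridyl member's barrier less the cyanomethyl member's, changes from -1.3 kcal/mol to -1.2 kcal/mol, by 0.1 kcal/mol.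

Across 196 counted pairs of 106 reactions in this class, barriers move by 2.5 kcal/mol in the median, gaps by 0.2 kcal/mol, each taken without its sign; in eight of ten pairs the gap moves by 0.3 kcal/mol at most; among the 151 pairs with a called gap in electronic energy the order is the same in the zero-point-corrected energy for 145, the other way round for none and too close to call for 6; this pair is one of those counted.

When a further pair of the class is taken up, the gap in electronic energy stands for the gap in the zero-point-corrected energy, give or take 0.3 kcal/mol in eight cases of ten; against a gap's 0.2 kcal/mol, a barrier's own median move is 2.5 kcal/mol: twice as much or more; how true the harmonic treatment is lies outside these numbers.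

This pair's own move of the gap, 0.1 kcal/mol, lies within the 0.3 kcal/mol that covers eight cases of ten; the 4-pyridyl member has the lower barrier in electronic energy and in the zero-point-corrected energy alike: the order holds.

How often such an estimate holds was counted on some computed cases of the class; for further cases it may hold less often.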